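Bonds to account for in `C[C@H:6]1[CH:7]=[C:8](c2ccc(Br)cc2)[CH2:4][C:9](=O)[O:2]1>>C/[CH:6]=[CH:7]\[C:8](c1ccc(Br)cc1)=[CH2:4].O=[C:9]=[O:2]`: C4-C9 breaks and C6-O2 breaks, and no bond forms between atoms that were unbonded in the reactant. As drawn, from left to right, this step is a retro-hetero-Diels-Alder loss of carbon dioxide from a 3,6-dihydro-2-pyranone to a diene.

Note to self: walk round the reactant before anything else, because the labels are easy to mix up. It is a single six-membered ring with an ester group built into it. O2 is the ester oxygen inside the ring, bonded to C9 and to C6. C9 is the carbonyl carbon. It carries the carbonyl oxygen, which has no label, and its other ring neighbour is C4. C4 is a methylene carbon between C9 and C8, with two hydrogens and no other group. C8 carries the aryl group, a para-bromophenyl, and is double-bonded to C7. The bromine stands on the benzene ring, para to the carbon bonded to C8. C7 bears one hydrogen and links to C6. C6 bears a methyl group and one hydrogen, is the one stereocentre of the reactant, and closes the ring through O2.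

So the two breaking bonds are the link from the methylene carbon to the carbonyl carbon, C4-C9, and the link from the methyl-bearing carbon to the ester oxygen, C6-O2. Cutting both splits the ring into two pieces. C9 leaves with O2 and the carbonyl oxygen as carbon dioxide, `O=C=O`. The four carbons C6, C7, C8 and C4 stay joined as a chain, the diene `C=C(/C=C\C)c1ccc(Br)cc1`.

Bookkeeping on the bonds that survive: O2-C9 rises to a double bond, C4-C8 rises to a double bond, C7-C6 rises to a double bond, and C8-C7 drops to a single bond. No hydrogen moves anywhere in the step. In the diene, C4 is a methylene end, C8 still holds the bromophenyl group, and C6 still holds the methyl group, now as an alkene carbon and no longer a stereocentre.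

A bond's progress is the share made of its change in Wiberg bond order from end to end of the path; the energies, electronic, in the gas phase, at B3LYP-D3(BJ)/def2-SVP, count from the minimum at the reactant end of the path. The step has a barrier of 42.3 kcal/mol and a reaction energy of +0.9 kcal/mol. The saddle point in numbers: C4-C9 1.75 Å (bond order 0.64) and C6-O2 2.27 Å (bond order 0.22). 55%: so far, on the mean, the two breaking bonds have come at the saddle point; over 409 steps of the class, computed alike, the median is 53%, and the middle eight tenths run from 50% to 56%: this step lies at the upper edge of that span, within a point of its end. Up to a reaction energy of -0.4 kcal/mol, their median, these steps make up the half with the lower reaction energies, with saddle points at a median of 53%; the other half at 54%: within a point of each other: in this class the two halves do not part; this step is of the half with the higher reaction energies. Taken class by class, 87 classes computed alike: the classes' saddle points lie at a median of 27% in the third with the most downhill median reaction energies (-107.9 kcal/mol to -31.5 kcal/mol), 39% in the middle third, 51% in the third at the uphill end (-9.5 kcal/mol to +39.7 kcal/mol); this step's class, at -0.4 kcal/mol, belongs to the last third; for related steps textbooks know this direction, the more downhill the earlier the saddle point, as the Hammond postulate. Over the steps of this step's class the bond in C4-C9's place is the further along at the saddle point in 0 of every 100, the one in C6-O2's place in 100; in 0 the two are level or no call can be made; in this step C6-O2 is the further along. In this step's class the bonds have come within 3 points of the class's median in eight of ten or more of the steps: so much to allow for on a next step of the class.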